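One bond has to be made in `CC(C)(C)[C:5]#[N+:1][CH-:9]/[CH:7]=[N:4]/C>>CC(C)(C)[c:5]1[n:4](C)[cH:7][cH:9][n:1]1`: C5-N4 forms. The step drawn here, read from left to right, is a ring closure of a C-imidoyl nitrile ylide to an imidazole. Every atom keeps the neighbours it had in the open chain, so the list of bonds to break is empty. Around the new bond the drawing changes as well. C9-C7 rises to a double bond, C7-N4 drops to a single bond, and C5-N1, drawn triple in the ylide, becomes a bond of the ring. The product is a five-membered ring with the tert-butyl group and the methyl group on neighbouring ring atoms.

How high is the saddle point between these two structures, and which of the numbers quoted for one saddle point is meant by "the barrier"? Start with the plainest number. Throughout, the level is ωB97M-V/def2-TZVP//B3LYP-D3(BJ)/def2-SVP in the gas phase, the energies are given in electronic energy and a barrier is counted from the reactant at its lowest located minimum, unless something else is named. The ring closure has to pass a barrier of 1.2 kcal/mol above the reactant at its lowest located minimum, in electronic energy at ωB97M-V/def2-TZVP//B3LYP-D3(BJ)/def2-SVP in the gas phase.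

What happens to that number when the energy is no longer the bare electronic one? With zero-point energy the saddle point stands at a barrier of 1.0 kcal/mol above the reactant at its lowest located minimum, in electronic energy with zero-point energy at ωB97M-V/def2-TZVP//B3LYP-D3(BJ)/def2-SVP in the gas phase. The next kind of energy gives a barrier of 0.5 kcal/mol above the reactant at its lowest located minimum, in enthalpy at ωB97M-V/def2-TZVP//B3LYP-D3(BJ)/def2-SVP in the gas phase.

And the free energy? The free energy of activation is the difference in Gibbs free energy between the saddle point and the reactant at a given temperature and standard state. The calculation arrives at a barrier of 2.1 kcal/mol above the reactant at its lowest located minimum, in free energy (harmonic, 1 atm) at ωB97M-V/def2-TZVP//B3LYP-D3(BJ)/def2-SVP in the gas phase. The other standard state gives a barrier of 2.1 kcal/mol above the reactant at its lowest located minimum, in free energy (harmonic, 1 M) at ωB97M-V/def2-TZVP//B3LYP-D3(BJ)/def2-SVP in the gas phase. With the low modes treated separately, the step shows a barrier of 1.7 kcal/mol above the reactant at its lowest located minimum, in free energy (low modes after Grimme, 1 atm) at ωB97M-V/def2-TZVP//B3LYP-D3(BJ)/def2-SVP in the gas phase. The last variant of this kind is a barrier of 1.7 kcal/mol above the reactant at its lowest located minimum, in free energy (low modes after Grimme, 1 M) at ωB97M-V/def2-TZVP//B3LYP-D3(BJ)/def2-SVP in the gas phase.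

How far does the number move when the geometries stay and the level changes? The barrier in electronic energy above the reactant at its lowest located minimum in the gas phase, always with the saddle point and the minima on both sides as optimised at B3LYP-D3(BJ)/def2-SVP, comes to 2.3 kcal/mol at B3LYP-D3(BJ)/def2-SVP, 3.3 kcal/mol at B3LYP/6-31G(d), 1.8 kcal/mol at ωB97X-D/def2-SVP and 1.2 kcal/mol at ωB97M-V/def2-TZVP. With the basis set kept, from B3LYP-D3(BJ)/def2-SVP to ωB97X-D/def2-SVP//B3LYP-D3(BJ)/def2-SVP the barrier, counted from the reactant at its lowest located minimum, moves by 0.5 kcal/mol: the two values count as about the same; both barriers are in electronic energy in the gas phase.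

Where does the step lead once the saddle point is passed? The step has a reaction energy of -55.4 kcal/mol between the minima at the two ends of the path, in electronic energy at B3LYP-D3(BJ)/def2-SVP in the gas phase. The path has a reaction energy of -63.0 kcal/mol between the minima at the two ends of the path, in electronic energy at ωB97M-V/def2-TZVP//B3LYP-D3(BJ)/def2-SVP in the gas phase.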